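Student: When these two molecules close into a ring, where along the way does the energy peak, and do the two new bonds appear side by side?

Tutor: Start with what the drawings tell you. The whole reaction is `C1CC1[N+:6](=[CH2:7])[O-:2].C/[CH:5]=[CH:1]/C=O>>C[C@H:5]1[CH2:7][N:6](C2CC2)[O:2][C@@H:1]1C=O`. The partner `C1CC1[N+:6](=[CH2:7])[O-:2]` has a nitrogen, N6, carrying a formal positive charge. N6 is double-bonded to the methylene carbon C7, single-bonded to O2, which carries the formal negative charge, and it also holds a cyclopropyl ring. The other partner, `C/[CH:5]=[CH:1]/C=O`, has a carbon-carbon double bond between C5 and C1. C5 bears a methyl group, and C1 bears the aldehyde group.

Now look at the product, `C[C@H:5]1[CH2:7][N:6](C2CC2)[O:2][C@@H:1]1C=O`. Two bonds form: C7-C5 is a new bond between two carbons, and O2-C1 is a new bond between oxygen and the carbon next to the aldehyde. C7-N6 drops to a single bond, and C5-C1 drops to a single bond as well. The formal charges on N6 and O2 are gone. The product ring holds C5, C7, N6, O2 and C1, five atoms as drawn, with the methyl and aldehyde groups on neighbouring ring carbons. In the calculation the transition state has the reacting atoms in a ring of five, in the endo shape, with the aldehyde's carbonyl group s-cis to the C5-C1 double bond.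

That leaves your questions open. How high is the climb? Where on the path is its top? Which of the two new bonds comes along sooner, or do they keep pace?

Two conventions are needed for what comes next. For the energies, barriers are counted from the complex of the two partners; unless something else is named they are given in electronic energy, in the gas phase, at B3LYP-D3(BJ)/def2-SVP. For the bonds, by bond order is meant the Wiberg bond order in the IAO basis.

Walk the path from the reactant end, and at each stop compare the carbon-carbon contact with the oxygen-carbon contact. At one stop on the climb, 25% into the stretch of the path in which the bonds change, the electronic energy at B3LYP-D3(BJ)/def2-SVP in the gas phase stands at 9.1 kcal/mol above the complex of the two partners; C7-C5 is 2.31 Å long (bond order 0.22), O2-C1 is 2.47 Å long (0.11).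

Next, find the top. According to the calculation, the transition state comes at 42% of the stretch of the path in which the bonds change. The climb to it comes out as a 12.1 kcal/mol barrier in electronic energy above the complex of the two partners at B3LYP-D3(BJ)/def2-SVP in the gas phase. On the same geometries, a second method yields a 16.2 kcal/mol barrier in electronic energy above the complex of the two partners at ωB97M-V/def2-TZVP//B3LYP-D3(BJ)/def2-SVP in the gas phase.

As for the sequence you asked about, along the path C7-C5 changes before O2-C1.

Finally, go to the product end and look at the same two contacts once again, now as ring bonds: 100% into the stretch of the path in which the bonds change, the electronic energy at B3LYP-D3(BJ)/def2-SVP in the gas phase stands at 9.3 kcal/mol below the complex of the two partners; C7-C5 is 1.56 Å long (bond order 0.95), O2-C1 is 1.52 Å long (0.86).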